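What can the drawing vouch for in `O=[c:5]1[o:4][c:2](-c2cccc(-c3ccccc3Cl)c2)[n:3][s:1]1>>O=[C:5]=[O:4].Clc1ccccc1-c1cccc([C:2]#[N+:3][S-:1])c1`? The ring has five members. C5 carries the exocyclic oxygen and stands between S1 and O4. C2 stands between O4 and N3 and bears the aryl group with its chlorophenyl ring. Two bonds break, C2-O4 and S1-C5. C5-O4 rises to a double bond, and the product side shows C2-N3 drawn triple, with a positive formal charge on N3 and a negative one on S1. The step drawn here, read from left to right, is a loss of carbon dioxide from a 1,3,4-oxathiazol-2-one to a nitrile sulfide.

What should this cost? The forecaster reasoned that carbon dioxide was an extremely stable molecule to set free. It reasoned that the nitrile sulfide was a high-energy dipole with a weak terminal sulfur. The two sides should therefore come close to balance, with the products on the uphill side. The forecaster thought that the aryl group on C2 would delocalize the charge of the dipole and would lower both the product energy and the barrier. The forecaster judged the barrier by two ring bonds breaking at once in a thermally stable heterocycle.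

A barrier needs a zero, a level and a kind of energy before it can be quoted. Barriers are counted from the reactant at its lowest located minimum; unless something else is named they are given in electronic energy, in the gas phase, at ωB97M-V/def2-TZVP//B3LYP-D3(BJ)/def2-SVP. How high is the saddle point, then? The calculation finds a 41.6 kcal/mol barrier in electronic energy above the reactant at its lowest located minimum at ωB97M-V/def2-TZVP//B3LYP-D3(BJ)/def2-SVP in the gas phase. The blind forecast of 32.0 kcal/mol for the barrier in electronic energy above the reactant at its lowest located minimum at ωB97M-V/def2-TZVP//B3LYP-D3(BJ)/def2-SVP in the gas phase came out 9.6 kcal/mol too low.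

Is that figure tied to one level? Keep the geometries and change only the energy evaluation. The barrier in electronic energy above the reactant at its lowest located minimum in the gas phase, always with the saddle point and the minima on both sides as optimised at B3LYP-D3(BJ)/def2-SVP, comes to 33.9 kcal/mol at B3LYP-D3(BJ)/def2-SVP, 40.1 kcal/mol at PBE0-D3(BJ)/def2-SVP, 41.0 kcal/mol at ωB97X-D/def2-TZVP and 41.6 kcal/mol at ωB97M-V/def2-TZVP. What does each step away from the geometry's own level amount to? Take the first comparison. Set against B3LYP-D3(BJ)/def2-SVP, PBE0-D3(BJ)/def2-SVP//B3LYP-D3(BJ)/def2-SVP raises the barrier, counted from the reactant at its lowest located minimum, by 6.2 kcal/mol, both in electronic energy in the gas phase. The other comparison needs its own number. Set against B3LYP-D3(BJ)/def2-SVP, ωB97X-D/def2-TZVP//B3LYP-D3(BJ)/def2-SVP raises the barrier, counted from the reactant at its lowest located minimum, by 7.0 kcal/mol, both in electronic energy in the gas phase.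

Does a surrounding continuum move the barrier? Two solvents, each in two models, remain to be checked. Going from the gas phase to a conductor-like polarizable continuum model of acetonitrile at B3LYP-D3(BJ)/def2-SVP, in electronic energy, lowers the barrier, counted from the reactant at its lowest located minimum, by 1.1 kcal/mol, and going from the gas phase to the SMD (solvation model based on density) continuum model of acetonitrile at B3LYP-D3(BJ)/def2-SVP, in electronic energy, lowers the barrier, counted from the reactant at its lowest located minimum, by 1.4 kcal/mol. The second solvent needs the same check. Going from the gas phase to a conductor-like polarizable continuum model of toluene at B3LYP-D3(BJ)/def2-SVP, in electronic energy, moves the barrier, counted from the reactant at its lowest located minimum, by 0.5 kcal/mol, which counts as about the same, and going from the gas phase to the SMD (solvation model based on density) continuum model of toluene at B3LYP-D3(BJ)/def2-SVP, in electronic energy, moves the barrier, counted from the reactant at its lowest located minimum, by 0.9 kcal/mol, which counts as about the same.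

Where does the step lead? The step has a reaction energy in electronic energy between the minima at the two ends of the path at B3LYP-D3(BJ)/def2-SVP in the gas phase that comes to 8.7 kcal/mol. The path also has a reaction energy in electronic energy between the minima at the two ends of the path at ωB97M-V/def2-TZVP//B3LYP-D3(BJ)/def2-SVP in the gas phase that comes to 17.5 kcal/mol. Last comes a reaction energy in electronic energy between the separate, relaxed molecules of the two sides at ωB97M-V/def2-TZVP//B3LYP-D3(BJ)/def2-SVP in the gas phase that comes to 22.0 kcal/mol. The blind forecast of 8.0 kcal/mol for the reaction energy in electronic energy between the separate, relaxed molecules of the two sides at ωB97M-V/def2-TZVP//B3LYP-D3(BJ)/def2-SVP in the gas phase came out 14.0 kcal/mol too low.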